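Let us read the groups off the drawing, `CS(=O)(=O)/[CH:1]=[CH:8]/[CH:4]=[CH2:3].FC[CH:5]=[O:6]>>CS(=O)(=O)[C@H:1]1[CH:8]=[CH:4][CH2:3][O:6][C@H:5]1CF`. A methylsulfonyl group sits on C1, at one end of the diene C1, C8, C4, C3, and the other end, C3, is a bare methylene. On the aldehyde, a fluoromethyl group sits on the carbonyl carbon C5, which carries O6.

As drawn, from left to right, this step is a hetero-Diels-Alder reaction of a diene with a heterodienophile.

As drawn, C1-C5 and C3-O6 are the new bonds, and a six-membered ring closes. C8-C4 rises to a double bond, while C1-C8, C4-C3 and C5-O6 each drop to a single bond.

What should this cost us? The forecaster reasoned that the pairing was poorly matched. It reasoned that the methylsulfonyl group would make the diene a reluctant nucleophile. It thought the aldehyde would be an electrophile as well. The forecaster argued that neither partner was electron rich, so the transition state should gain little from charge transfer. The forecaster thought the strong carbonyl double bond would add to the cost.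

For the overall energy, the forecaster reasoned that two pi bonds would give way to two single bonds and a new ring. It thought a carbonyl partner would release less energy than an all-carbon one, and it expected the sulfonyl group to lose some conjugation once C1 became saturated.

Now for the calculation. The saddle point we follow is the endo one. For the numbers, here the level is ωB97M-V/def2-TZVP//B3LYP-D3(BJ)/def2-SVP in the gas phase, energies are told in electronic energy and a barrier is measured from the separated molecules, save where something else is named. The saddle point carries a barrier of 22.3 kcal/mol at ωB97M-V/def2-TZVP//B3LYP-D3(BJ)/def2-SVP in the gas phase, in electronic energy, above the separated molecules. The blind forecast of 31.0 kcal/mol for the barrier in electronic energy above the separated molecules at ωB97M-V/def2-TZVP//B3LYP-D3(BJ)/def2-SVP in the gas phase proved 8.7 kcal/mol too high.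

Where do we start the count? The two partners can also sit as a complex, and from there the calculation gives a barrier of 28.3 kcal/mol at ωB97M-V/def2-TZVP//B3LYP-D3(BJ)/def2-SVP in the gas phase, in electronic energy, above the complex of the two partners.

We can put the same question to the method that built the geometries. Counted from the complex of the two partners the barrier in electronic energy at B3LYP-D3(BJ)/def2-SVP in the gas phase is 11.1 kcal/mol higher than counted from the separated molecules. One caution: in a basis of this size each partner borrows the other's basis functions once the two are close, which lowers the complex and the transition state by a few kcal/mol against the separated molecules (basis-set superposition).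

Now we keep the structures and change the method. Level after level on the same structures (the saddle point and the minima on both sides, from B3LYP-D3(BJ)/def2-SVP), the barrier in electronic energy above the separated molecules in the gas phase reads 13.5 kcal/mol at B3LYP-D3(BJ)/def2-SVP, 19.6 kcal/mol at M06-2X/6-311+G(d,p), 21.8 kcal/mol at M06-2X/def2-TZVP, 12.0 kcal/mol at PBE0-D3(BJ)/def2-SVP and 22.3 kcal/mol at ωB97M-V/def2-TZVP. Let us take the shifts one at a time. To begin, set against B3LYP-D3(BJ)/def2-SVP, M06-2X/6-311+G(d,p)//B3LYP-D3(BJ)/def2-SVP raises the barrier, counted from the separated molecules, by 6.1 kcal/mol; both barriers are in electronic energy in the gas phase. Next, set against B3LYP-D3(BJ)/def2-SVP, M06-2X/def2-TZVP//B3LYP-D3(BJ)/def2-SVP raises the barrier, counted from the separated molecules, by 8.3 kcal/mol; both barriers are in electronic energy in the gas phase. Finally, set against B3LYP-D3(BJ)/def2-SVP, PBE0-D3(BJ)/def2-SVP//B3LYP-D3(BJ)/def2-SVP lowers the barrier, counted from the separated molecules, by 1.5 kcal/mol; both barriers are in electronic energy in the gas phase.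

So where does the step lead? The step has a reaction energy of -19.8 kcal/mol at ωB97M-V/def2-TZVP//B3LYP-D3(BJ)/def2-SVP in the gas phase, in electronic energy, between the minima at the two ends of the path. We also write down a reaction energy of -18.6 kcal/mol at B3LYP-D3(BJ)/def2-SVP in the gas phase, in electronic energy, between the minima at the two ends of the path. The step shows a reaction energy of -31.3 kcal/mol at ωB97M-V/def2-TZVP//B3LYP-D3(BJ)/def2-SVP in the gas phase, in electronic energy, between the separate, relaxed molecules of the two sides. The blind forecast of -17.0 kcal/mol for the reaction energy in electronic energy between the separate, relaxed molecules of the two sides at ωB97M-V/def2-TZVP//B3LYP-D3(BJ)/def2-SVP in the gas phase proved 14.3 kcal/mol too high.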